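Start with what forms and what breaks, all in one picture: `COC(=O)c1cc([C@H]2OC[C:5](=[O:1])[C@@H]2Cl)oc1C.[RuH:4]<-1<-2<-3<-4<-5<-6(<-[c]7(C)[cH]5[c]4([cH]3[c]1([cH]72)C)C)[O]CC[NH:3]6C>>COC(=O)c1cc([C@H]2OC[C@@H:5]([OH:1])[C@@H]2Cl)oc1C.[Ru:4]<-1<-2<-3<-4<-56([N:3](CC[O]6)C)<-[cH]6[c]5(C)[cH]1[c]2([cH]3[c]64C)C`

In the drawing C5-H4 and O1-H3 form, and Ru4-H4 and N3-H3 break. In these notes H4 is the hydride and H3 is the proton. What happens here is the reduction of a carbonyl group by a ruthenium hydride and the amine bound beside it. An arrow in the drawing shows a ligand atom that lends electrons to the metal, and neighbouring carbons with arrows are held side-on as one unit. Both geometries and energies were computed with a neural network potential, OrbMol v2. At the start Ru4 bears mesitylene and an amino alkoxide. H4 sits on Ru4, and H3 sits on N3, which also carries a methyl group. The ring closed by Ru4, N3 and the alkoxide oxygen has five members. On the other partner, the ketone C5-O1 belongs to a five-membered ring that holds an ether oxygen. One neighbour of C5 carries chlorine, and the ring carbon beside that one carries a furan with a methyl group and a methyl ester. The two drawn molecules lie together as a single complex at the start and at the end.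

The forecaster was given the structures, the type of step, the method and a remark on the start, but no number. The forecaster reasoned that the methyl groups made mesitylene a stronger donor than a bare arene, leaving the hydride H4 rich and ready to leave. It judged H3 on N3 acidified by the metal and already held to O1 by a hydrogen bond in the starting form, with the substrate pre-organised. It reasoned that the chlorine-bearing carbon, the ring oxygen and the strain of the five-membered ring made C5 unusually electrophilic and eager to turn tetrahedral, though it was probably mistaken about the strain, since such a ring usually resists that change through added eclipsing. It expected one concerted, asynchronous, outer-sphere step led by the hydride, with the proton following late down an almost barrierless slope. It judged the saddle early and low, with no association penalty counted and with contact between the mesitylene methyl groups and the ring substituents adding only a little. It reasoned that the amido metal left behind gained from nitrogen and alkoxide donation and from the new hydroxyl, and that the activated ketone turned an otherwise neutral exchange downhill. It expected H4 only modestly stretched from Ru4 and still far from C5 at the saddle.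

Now the calculation. OrbMol v2 aims to copy ωB97M-V/def2-TZVPD; a small network taught at this level on similar steps corrected its electronic energies. Electronic energies hold no zero-point energy, while a hydrogen moves in this step. Gas-phase electronic energy is meant, measured from the starting form. The computation finds an activation barrier of 8.3 kcal/mol. The start is one located arrangement of the partners, in one conformer, which need not be the lowest. The second minimum sits 3.4 kcal/mol below the first, and the final form faces a return barrier of 11.7 kcal/mol. Verdict on the energies: the guess of 6.0 kcal/mol for the barrier turned out 2.3 kcal/mol too low. For end minus start the guess stood at -7.0 kcal/mol, 3.6 kcal/mol too low.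

Geometry next. At this saddle point the hydride is the atom that moves, and the proton stays on nitrogen. At the top of the barrier Ru4-H4 stands at 1.71 Å, and at the top of the barrier C5-H4 measures 1.53 Å. Same check on the hydride: for Ru4-H4 at the saddle point the forecast was 1.72 Å, 0.01 Å too long. The forecast of 1.65 Å for C5-H4 at the transition state lay 0.12 Å too long. Then the proton side: at the top of the barrier N3-H3 measures 1.03 Å, and O1-H3 is 1.75 Å at the top of the barrier. Then the frame around them: O1-C5 is 1.24 Å at the top of the barrier, and at the top of the barrier Ru4-N3 measures 2.17 Å. The angle Ru4-H4-C5 is 150° at the top of the barrier, and the angle N3-H3-O1 measures 161° at the top of the barrier.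

Caveats for the margin: bond lengths at the start and the end are left out, as too few were checked. A stop on the way, at an ion pair in which only the hydride has moved, is not ruled out by this method, and it would mean a second saddle point. Only this one step of the cycle was calculated.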